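The forecaster thought first of a carbon radical meeting an alkene when it saw `C(=C)c1[c:6](c([C@@H](N2CCNCC2)COCc2cc(C(F)(F)F)cc(c2)C(F)(F)F)ccc1)[CH:9]=[CH2:4].C[C:1](C)C>>C[C:1](C)([CH2:4][CH:9][c:6]1c(cccc1C=C)[C@@H](N1CCNCC1)COCc1cc(cc(C(F)(F)F)c1)C(F)(F)F)C`. The change drawn is an attack of a carbon radical on the methylene end of a vinyl arene.

What can be read from the drawing alone? C4-C1 forms, C9-C4 becomes single, and C9 bears the unpaired electron in the product. Everything beyond that has to be argued, so what did the forecaster argue? It reasoned that attack at the unsubstituted end should be favoured. It also reasoned that trading a pi bond for a new single bond and gaining a benzylic radical should make the step exothermic. The forecaster expected an early transition state with a long forming bond.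

And what of the barrier itself? The forecaster thought the reacting vinyl group was flanked at both ortho positions, by the other vinyl group and by the carbon bearing the piperazine ring. That flanking should twist the vinyl group out of the ring plane and reduce the benzylic stabilisation at the transition state. The barrier should therefore be slightly higher than for plain styrene. Counting from the two partners held together should add a little more. The forecaster argued that soft modes between the partners should stiffen at the transition state, which would add a small positive correction to the free energy.

Each of these claims needs a number, and each number needs a stated basis. Here barriers count from the complex of the two partners, as gas-phase free energy (low modes after Grimme, 1 atm and 298 K). OrbMol v2 (a neural network potential) produced geometries and energies.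

How high is the climb, then? The computation returns a 13.4 kcal/mol barrier. The blind forecast of 8.5 kcal/mol for the barrier proved 4.9 kcal/mol too low. The start is one located arrangement of the partners, in one conformer, which need not be the lowest.

How much energy does the step give up overall? The step has a reaction energy of -15.3 kcal/mol from the first minimum to the last.

What do the bonds look like in each picture? For the vinyl double bond, the three pictures show C9-C4 of length 1.33 Å at the reactant end of the path, C9-C4 at 1.35 Å in the transition structure and C9-C4 at 1.49 Å at the end of the path. The link between the ring and that vinyl group has a C6-C9 distance of 1.48 Å at the start of the path, C6-C9 at 1.47 Å in the transition structure and C6-C9 at 1.41 Å at the path's end.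

That leaves the new bond. The optimised product has C4-C1 measuring 1.55 Å at the end of the path. The transition state has C4-C1 measuring 2.31 Å in the transition structure, and the guess of 2.32 Å for C4-C1 came out 0.01 Å too long. The potential was built to copy ωB97M-V with def2-TZVPD.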